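`C[C:8]#[N+:2][N-:1]/[C:9](C)=[N:5]/C1CC1`

The bond to make is C8-N5, and none is drawn as broken in `C[C:8]#[N+:2][N-:1]/[C:9](C)=[N:5]/C1CC1>>C[c:8]1[n:2][n:1][c:9](C)[n:5]1C1CC1`. As drawn, from left to right, this step is a ring closure of an N-imidoyl nitrile imine to a 4H-1,2,4-triazole. On the left stands an open chain. C8 carries a methyl group and is triply bonded to N2, which bears the formal plus charge. N2 is joined to N1, which bears the formal minus charge. N1 is singly bonded to C9, and C9 carries the second methyl group and a double bond to N5. N5 carries a cyclopropyl group. On the right stands a neutral five-membered ring of C8, N2, N1, C9 and N5. In a Kekulé drawing of that ring, C9-N5 drops to a single bond, N1-C9 rises to a double bond, and C8-N2 goes from triple to double. The formal charges on N2 and N1 are gone. N5 ends up with three single bonds to carbon: one to C8, one to C9 and one to the cyclopropyl group. A barrier is counted from the reactant at its lowest located minimum; a solvent model enters by single points alone, on the geometries optimised in the gas phase; the barriers told here are electronic energies, all at B3LYP-D3(BJ)/def2-SVP. This step has a barrier of 5.3 kcal/mol in the gas phase and one of 5.5 kcal/mol in a conductor-like polarizable continuum model of toluene; the shift with the change of medium is +0.2 kcal/mol. With 44 steps of this class counted, the barrier shifts by a median of +0.5 kcal/mol, in eight of ten steps by +0.2 kcal/mol to +0.8 kcal/mol; this step is one of the counted; it lies at the lower edge of that span. Should a further step of the class come up, the barrier in the conductor-like model of toluene is estimated as the one in the gas phase plus 0.5 kcal/mol; that estimate has a margin of 0.3 kcal/mol (so far does the span reach from its median); that margin is on the change of medium alone; with 0.3 kcal/mol of margin on 0.5 kcal/mol, eight cases of ten share the sign of the shift, while its size runs from +0.2 kcal/mol to +0.8 kcal/mol. Taking this step as the case, 5.3 kcal/mol plus 0.5 kcal/mol is 5.8 kcal/mol, while the conductor-like model of toluene gives 5.5 kcal/mol; the gap, 0.3 kcal/mol, lies inside the margin; had nothing been added, only 0.2 kcal/mol would lie between the two: this step is served better without the rule.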